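How high is the barrier of this step, when I keep meeting several different numbers for one saddle point?

Start with the bonds in `[CH:5]#[N+:7][S-:1].CC(C)N(C)[C:8]#[N:3]>>CC(C)N(C)[c:8]1[s:1][n:7][cH:5][n:3]1`: C5-N3 and S1-C8 are the two that have to be made, and no bond is drawn as breaking. C5-N7 is a triple bond in the left-hand partner, and N3-C8 is a triple bond in the cyano group of the right-hand partner. In the left-hand partner C5 bears a hydrogen, N7 carries the positive formal charge and S1 the negative one. In the right-hand partner C8 is bonded to a nitrogen that bears a methyl and an isopropyl group. The step drawn here, read from left to right, is a 1,3-dipolar cycloaddition of a nitrile sulfide to a nitrile.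

Your question splits in two. What kind of energy is being quoted? And from which starting point is the climb counted? Both have to be named before a number can be read at all.

Take one convention to begin with. Energies are given in electronic energy at ωB97M-V/def2-TZVP//B3LYP-D3(BJ)/def2-SVP in the gas phase, unless something else is named, and a barrier is counted from the separated molecules. The bare climb then comes to a barrier of 6.5 kcal/mol in electronic energy above the separated molecules at ωB97M-V/def2-TZVP//B3LYP-D3(BJ)/def2-SVP in the gas phase.

Now keep the saddle point and the separated molecules fixed, and walk from one kind of energy to the next. Zero-point energy is the next stop, and with it the calculation places a barrier of 8.0 kcal/mol in electronic energy with zero-point energy above the separated molecules at ωB97M-V/def2-TZVP//B3LYP-D3(BJ)/def2-SVP in the gas phase. The enthalpy of activation is the enthalpy of the saddle point minus the enthalpy of the starting point. For this step that quantity stands at a barrier of 7.3 kcal/mol in enthalpy above the separated molecules at ωB97M-V/def2-TZVP//B3LYP-D3(BJ)/def2-SVP in the gas phase. Free energy comes next, and in its harmonic form we meet a barrier of 18.7 kcal/mol in free energy (harmonic, 1 atm) above the separated molecules at ωB97M-V/def2-TZVP//B3LYP-D3(BJ)/def2-SVP in the gas phase. Treating the low modes after Grimme brings a barrier of 19.4 kcal/mol in free energy (low modes after Grimme, 1 atm) above the separated molecules at ωB97M-V/def2-TZVP//B3LYP-D3(BJ)/def2-SVP in the gas phase. The standard state is the last thing on the way. With the other standard state the harmonic treatment gives a barrier of 16.9 kcal/mol in free energy (harmonic, 1 M) above the separated molecules at ωB97M-V/def2-TZVP//B3LYP-D3(BJ)/def2-SVP in the gas phase. The Grimme treatment, on that same state, gives a barrier of 17.5 kcal/mol in free energy (low modes after Grimme, 1 M) above the separated molecules at ωB97M-V/def2-TZVP//B3LYP-D3(BJ)/def2-SVP in the gas phase.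

Now your other question, the starting point. Two partners offer two zeros: the molecules apart, and the complex that they form. Counted from the complex of the two partners the barrier in electronic energy at B3LYP-D3(BJ)/def2-SVP in the gas phase is 11.6 kcal/mol higher than counted from the separated molecules. Keep basis-set superposition in mind: with a double-zeta basis, partners that sit close use each other's basis functions, so the complex and the saddle point both come out a few kcal/mol too low relative to the separated molecules. The complex is the minimum at the reactant end of the path, and it makes a starting point of its own. Stand in that minimum and look up at the same saddle point. From there the calculation finds a barrier of 15.6 kcal/mol in electronic energy above the complex of the two partners at ωB97M-V/def2-TZVP//B3LYP-D3(BJ)/def2-SVP in the gas phase. On the free-energy side, the harmonic count from the complex comes to a barrier of 17.3 kcal/mol in free energy (harmonic, 1 M) above the complex of the two partners at ωB97M-V/def2-TZVP//B3LYP-D3(BJ)/def2-SVP in the gas phase.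

Where does the step lead? The far end of the path is `CC(C)N(C)c1ncns1`, with a five-membered ring. The path closes with a reaction energy of -56.4 kcal/mol in electronic energy between the minima at the two ends of the path at ωB97M-V/def2-TZVP//B3LYP-D3(BJ)/def2-SVP in the gas phase. The step also shows a reaction energy of -50.6 kcal/mol in electronic energy between the minima at the two ends of the path at B3LYP-D3(BJ)/def2-SVP in the gas phase.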